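The groups on and next to the reacting atoms can be read off the drawing: `C=C[N:5]=[N+:3]=[N-:1].C[C:9](C(=O)C(F)(F)F)=[CH2:2]>>C=C[N:5]1[N:3]=[N:1][C@:9](C)(C(=O)C(F)(F)F)[CH2:2]1`. As drawn, from left to right, this step is a 1,3-dipolar cycloaddition of an azide to an alkene. The azide is a chain of three nitrogens, N5, N3 and N1, with a vinyl group on N5 and N1 at the terminal position. Formal charges are drawn on this chain, plus on N3 and minus on N1. The alkene has its double bond between C2 and C9. C2 is a methylene end bearing two hydrogens, and C9 bears a methyl group and a trifluoroacetyl group, whose carbonyl carbon is joined directly to C9. N5-C2 forms between the vinyl-bearing nitrogen and the methylene end, and N1-C9 forms between the terminal nitrogen and the substituted alkene carbon. C2-C9 drops to a single bond, and N5-N3 drops to a single bond. In the product, N5, N3, N1, C9 and C2 make up a ring, and no formal charge is drawn. C9 is now a stereocentre, with N1, C2, the methyl group and the trifluoroacetyl group around it, and the drawing gives it one configuration. The barriers told here are electronic energies, all at B3LYP-D3(BJ)/def2-SVP; the structures are the gas-phase ones throughout, and a solvent model is laid on them in single-point calculations; barriers are heights above the separated molecules. The barrier of this step is 10.2 kcal/mol in a conductor-like polarizable continuum model of acetonitrile, 8.5 kcal/mol in the SMD (solvation model based on density) continuum model of acetonitrile; the shift with the change of model is -1.7 kcal/mol. Across the 647 steps counted in this class, the median shift of the barrier is -1.4 kcal/mol; eight of ten lie between -1.7 kcal/mol and -1.0 kcal/mol; this step belongs to those counted and lies at the lower edge of that span. When a further step of the class is taken up, its barrier in the conductor-like model of acetonitrile less 1.4 kcal/mol stands for the one in the SMD model of acetonitrile; the margin that goes with the estimate is 0.4 kcal/mol (so far does the span reach from its median); such a margin leaves each model's own error aside. For the step at hand, 10.2 kcal/mol less 1.4 kcal/mol gives 8.8 kcal/mol, and the calculation in the SMD model of acetonitrile has 8.5 kcal/mol, and that leaves 0.3 kcal/mol, inside the margin; without the 1.4 kcal/mol of the rule the gap is 1.7 kcal/mol.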